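Start with the structures and nothing else. The step as drawn is `CN(C)C(=O)C(C)(C)[C:6]#[CH:4].C[S:7][OH:3]>>CN(C)C(=O)C(C)(C)/[CH:6]=[CH:4]/[S@:7](C)=[O:3]`. C6 is the inner alkyne carbon, bonded to a carbon that bears two methyl groups and the dimethylamide group. C4 is the outer alkyne carbon and carries its own hydrogen. S7 bears a methyl group and O3, and O3 carries H3. Two bonds form and one breaks: C6-H3 and C4-S7 form, O3-H3 breaks. As drawn, from left to right, this step is a syn addition of a sulfenic acid to an alkyne over five centres, giving the vinyl sulfoxide.

A careful reader now asks what the word barrier refers to here. Is it one number? Which kind of energy stands behind it, and from which zero is it counted? Two molecules meet in this step, and each of these questions needs its own answer.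

For a start, the level is ωB97M-V/def2-TZVP//B3LYP-D3(BJ)/def2-SVP in the gas phase, the energies are given in electronic energy and a barrier is counted from the separated molecules, unless something else is named. The saddle point then has a barrier that comes to 14.1 kcal/mol above the separated molecules, in electronic energy at ωB97M-V/def2-TZVP//B3LYP-D3(BJ)/def2-SVP in the gas phase.

That is the bare electronic energy. What has to be known next is the effect of each further term. With zero-point energy counted, the step has a barrier that comes to 12.8 kcal/mol above the separated molecules, in electronic energy with zero-point energy at ωB97M-V/def2-TZVP//B3LYP-D3(BJ)/def2-SVP in the gas phase. And with thermal terms in enthalpy? The same saddle point shows a barrier that comes to 12.1 kcal/mol above the separated molecules, in enthalpy at ωB97M-V/def2-TZVP//B3LYP-D3(BJ)/def2-SVP in the gas phase.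

Free energy comes next, and it asks for further choices. In the harmonic treatment, the saddle point stands at a barrier that comes to 25.4 kcal/mol above the separated molecules, in free energy (harmonic, 1 atm) at ωB97M-V/def2-TZVP//B3LYP-D3(BJ)/def2-SVP in the gas phase. Does the handling of the low modes matter? The Grimme treatment brings a barrier that comes to 26.0 kcal/mol above the separated molecules, in free energy (low modes after Grimme, 1 atm) at ωB97M-V/def2-TZVP//B3LYP-D3(BJ)/def2-SVP in the gas phase.

A reference state remains to be chosen as well. The standard state of a free energy for dissolved molecules is the fixed concentration at which each species is taken to stand, in place of a fixed gas pressure. On that footing, the harmonic count gives a barrier that comes to 23.5 kcal/mol above the separated molecules, in free energy (harmonic, 1 M) at ωB97M-V/def2-TZVP//B3LYP-D3(BJ)/def2-SVP in the gas phase. The Grimme count stands at a barrier that comes to 24.2 kcal/mol above the separated molecules, in free energy (low modes after Grimme, 1 M) at ωB97M-V/def2-TZVP//B3LYP-D3(BJ)/def2-SVP in the gas phase.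

Now the zero itself. The two partners also form a complex, and that complex is the minimum at the reactant end of the path. Is it a fair place to start from? Here the saddle point has a barrier that comes to 21.9 kcal/mol above the complex of the two partners, in electronic energy at ωB97M-V/def2-TZVP//B3LYP-D3(BJ)/def2-SVP in the gas phase. In free energy, the same starting point brings a barrier that comes to 22.3 kcal/mol above the complex of the two partners, in free energy (harmonic, 1 M) at ωB97M-V/def2-TZVP//B3LYP-D3(BJ)/def2-SVP in the gas phase.

How far apart do the two zeros lie? Counted from the complex of the two partners the barrier in electronic energy at B3LYP-D3(BJ)/def2-SVP in the gas phase is 10.9 kcal/mol higher than counted from the separated molecules. The depth of the complex is no sharp number here: in a double-zeta basis close partners borrow each other's basis functions, and that lowers both the complex and the transition state by a few kcal/mol against the separated molecules.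

One question is left: where does the path end? The path shows a -15.2 kcal/mol reaction energy between the minima at the two ends of the path, in electronic energy at B3LYP-D3(BJ)/def2-SVP in the gas phase. The step has a -22.5 kcal/mol reaction energy between the minima at the two ends of the path, in electronic energy at ωB97M-V/def2-TZVP//B3LYP-D3(BJ)/def2-SVP in the gas phase.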